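`C=[C:10](O)[CH:1](O)[C:5](=O)[NH2:9]>>O=[C:5]=[CH:1]O.C=[C:10](O)[NH2:9]` is the first reaction and `O=[C:2](CC[CH2:8]O)[NH2:4]>>O=[C:2]1CC[C@@H:8]1O.[NH3:4]` is the second reaction. Both start from one molecule that carries a primary amide and at least one hydroxyl group. Both end as two molecules. Notes on each in turn, then the pair.

What goes into the first reaction is `C=[C:10](O)[CH:1](O)[C:5](=O)[NH2:9]`. Reading along the chain: a terminal methylene carbon is double-bonded to C10, and C10 bears a hydroxyl group, which makes an enol unit. C10 is joined to C1, which bears one hydrogen and the other hydroxyl group. C1 is joined to the amide carbon C5, which holds the carbonyl oxygen and the amino nitrogen N9. The named atoms are C10, C1, C5 and N9, and at the transition state they form a ring of four atoms. The changes are these: C10-N9 forms, C1-C10 breaks, C5-N9 breaks. C1-C5, drawn single at the start, rises to a double bond. In words, the amino group leaves the carbonyl carbon and lands on the enol carbon, and the link between the enol unit and the rest of the chain is cut. One product is `O=[C:5]=[CH:1]O`, a ketene in which C5 is double-bonded to its oxygen on one side and to C1 on the other, with the hydroxyl group still on C1. The other is `C=[C:10](O)[NH2:9]`, where C10 keeps its methylene double bond and its hydroxyl group and holds N9 in the place of C1. N9 carries its two hydrogens across unchanged. Every bond to hydrogen drawn on the left is still there on the right.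

All barriers here stand at ωB97M-V/def2-TZVP on geometries from B3LYP-D3(BJ)/def2-SVP in the gas phase; each barrier is counted from the minimum at the reactant end of the path. A frequency calculation at B3LYP-D3(BJ)/def2-SVP gives the zero-point and thermal terms; the temperature is 298.15 K. From electronic energy to free energy, the first reaction's barrier in kcal/mol reads 97.1 (electronic energy), 93.2 (zero-point energy added), 93.2 (enthalpy), 93.8 (free energy, harmonic, 1 atm), 93.3 (free energy, low modes after Grimme, 1 M).

What goes into the second reaction is `O=[C:2](CC[CH2:8]O)[NH2:4]`. It is a saturated chain: the amide carbon C2 with its carbonyl oxygen and the amino nitrogen N4, then two methylene groups, then C8, which bears the hydroxyl group and two hydrogens, one of them named H8. The named atoms C2, C8, H8 and N4 form a ring of four atoms at the transition state. Two bonds form and two break. C2-C8 forms and joins the two ends of the chain. N4-H8 forms and C8-H8 breaks, which hands the hydrogen from carbon to nitrogen. N4-C2 breaks, and the nitrogen is then free of the carbon skeleton. The nitrogen-containing product is `[NH3:4]`, ammonia, with H8 beside the two hydrogens that N4 had from the start. The carbon product is `O=[C:2]1CC[C@@H:8]1O`. It is a ring of four carbons, a ketone with the hydroxyl group on the carbon next to the carbonyl. That carbon is a stereocentre in the drawing, which the open chain did not have.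

From electronic energy to free energy, the second reaction's barrier in kcal/mol reads 92.5 (electronic energy), 89.0 (zero-point energy added), 88.6 (enthalpy), 89.8 (free energy, harmonic, 1 atm), 89.6 (free energy, low modes after Grimme, 1 M). Moving the standard state from 1 atm to 1 M leaves both free-energy barriers as they are: in each reaction one species goes in and one saddle point comes out. The low modes' treatment after Grimme moves the first reaction's barrier by -0.5 and the second's by -0.2 kcal/mol in the last step, apart from the standard state.

Now the two side by side, read off the drawings. Alike: each starts from a primary amide, each cuts the bond between the amide carbon and its nitrogen, each keeps the carbonyl oxygen on its carbon, and each has four reacting atoms closed into a ring. Different in much else. The ring of reacting atoms holds three carbons and a nitrogen in one case, two carbons, a nitrogen and a hydrogen in the other. One reaction cuts a carbon-carbon bond and the other makes one. The nitrogen ends up on a new carbon in one and leaves as ammonia in the other. One starting molecule has an alkene and two hydroxyl groups, the other a saturated chain and one hydroxyl group. One gives two open-chain products, the other a carbocycle. On the hydrogen question and the count of molecules, one or more of the bonds that form or break in the second reaction end at a hydrogen atom, in the first reaction none does; both start from one molecule and end as more than one.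

For the amino shift set beside the ring closure that releases ammonia, the first reaction's barrier less the second's is +4.6 kcal/mol in electronic energy and +3.7 kcal/mol in free energy (low modes after Grimme, 1 M): the gap moves by no more than 1.0 kcal/mol. Among fragmentations that leave all hydrogens on their atoms, the first reaction's zero-point step, -3.9 kcal/mol, lies below the first tenth of the 2,894 reactions from one molecule with no hydrogen among the atoms whose bonds form or break, whose changing bonds close a ring of four: median -1.9, first and last tenth -3.3 and -0.8 kcal/mol. The ammonia-releasing closure passes H8 from C8 to N4, and the second reaction's zero-point step, -3.5 kcal/mol, lies between the first and the last tenth of the 624 reactions from one molecule, where a hydrogen goes from carbon to nitrogen: median -3.9, first and last tenth -4.9 and -3.1 kcal/mol. Back to the pair, amino shift beside hydrogen transfer: adding zero-point energy moves the first reaction's barrier by -3.9 and the second's by -3.5 kcal/mol: about the same step in both. Counting bonds to hydrogen off the drawings finds seven in the enol amide and nine in the hydroxy amide; above 2,500 cm-1 the first reaction has seven modes in the reactant and seven at the saddle point, the second nine and eight; in both the first count equals the number of bonds to hydrogen atoms. C8-H8 breaks and N4-H8 forms in the second reaction, and of the two zero-point steps the modes above 2,500 cm-1 give -1.1 in the first reaction and -5.5 kcal/mol in the second, 4.4 kcal/mol apart, the lower in the second reaction; all other modes together give -2.8 in the first and +2.0 kcal/mol in the second. Looking beyond the two drawings, this pair's two zero-point steps are about the same; in 78 of 100 pairs of this kind the zero-point step is the lower where a hydrogen is among the atoms whose bonds form or break.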